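Student: In `CO[C:9](=[CH2:6])/[CH:7]=[CH:5]/C.N#C[C:1]#[C:2]C#N>>CO[C:9]1=[CH:7][C@H:5](C)[C:2](C#N)=[C:1](C#N)[CH2:6]1`, which bonds have to be made, which have to be broken, and what is each molecule on the two sides?

Tutor: C6-C1 and C5-C2 are the two bonds to be made, each a new carbon-carbon bond joining one molecule to the other. The step drawn here, read from left to right, is a Diels-Alder reaction with an alkyne as the dienophile. The left side holds two open-chain molecules. One is a diene whose double bonds are C6-C9 and C7-C5, linked by the single bond C9-C7. The other is dicyanoacetylene, with its triple bond between C1 and C2. The right side holds one molecule, a six-membered carbon ring with two double bonds in it. No pair of bonded atoms has to part completely, so the answer on breaking lies in the multiple bonds. C6-C9 drops to a single bond, and C7-C5 drops to a single bond. C9-C7 rises to a double bond. C1-C2 drops from a triple bond to a double bond. Now the groups at the reacting atoms. C6 is a methylene end of the diene, and it is a ring methylene in the product. C9 bears the methoxy group. C5 bears a methyl group; the diene is drawn with the trans double bond at C7-C5, and the product is drawn with C5 as a stereocentre of one configuration. C1 and C2 each bear a cyano group.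

In this class two molecules become one; both reaction energies are differences between the separate, relaxed molecules of the two sides, product side less reactant side; the geometries, the harmonic frequencies and the energies all come from one level, B3LYP-D3(BJ)/def2-SVP in the gas phase; each species counts as an ideal gas at 1 atm, 298.15 K. A correction of +16.4 kcal/mol leads from this step's reaction energy of -65.8 kcal/mol in electronic energy to -49.4 kcal/mol in free energy. +13.3 kcal/mol is the entropy term by itself: two freely moving molecules have become one, which trades translation and rotation for vibration; the remaining +3.1 kcal/mol of the correction comes from zero-point energy and thermal enthalpy. Over all 22,021 computed steps in which two molecules become one, whatever their class, none larger than 28 non-hydrogen atoms, the middle one of the corrections is +18.1 kcal/mol; four in five stay between +16.1 kcal/mol and +19.7 kcal/mol; for a similar step of a class not counted here: add 18.1 kcal/mol to its electronic reaction energy; margin 2.0 kcal/mol. That count is mostly of cycloadditions, though, and a whole class of any kind can lie outside its margin, often at about 15 kcal/mol. Within the class, over 121 counted steps, the correction has its median at +16.6 kcal/mol; +15.6 kcal/mol to +19.0 kcal/mol holds four of five; the step told here stands inside that range. For a further step of the class: add 16.6 kcal/mol to its electronic reaction energy to obtain the one in free energy; margin 2.4 kcal/mol, as far as that range reaches from the median; it is the correction's spread that the margin measures: how accurate the reaction energy is at this level is another matter. For this step the count of molecules alone leads to -47.7 kcal/mol, the calculation to -49.4 kcal/mol: a gap of 1.7 kcal/mol, inside the count's margin of 2.0 kcal/mol. The class's rule, worked likewise: -65.8 kcal/mol plus 16.6 kcal/mol gives -49.2 kcal/mol, 0.2 kcal/mol from the computed -49.4 kcal/mol, inside the class's margin of 2.4 kcal/mol; the nearer estimate is the class's.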